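`O=[S:5]1(=O)[CH2:4][CH:3]=[C:9](C2CCCC2)[CH2:8]1`

Two bonds have to break in this step, C4-S5 and C8-S5, and no pair of atoms that stands apart in the reactant ends up bonded. The other changes lie within the carbon chain: C4-C3 rises to a double bond, C9-C8 rises to a double bond, and C3-C9 drops to a single bond. The reactant `O=[S:5]1(=O)[CH2:4][CH:3]=[C:9](C2CCCC2)[CH2:8]1` is a five-membered ring of S5, C4, C3, C9 and C8, with two oxygen atoms on the sulfur and a cyclopentyl group on C9. None of the bonds of the cyclopentyl ring changes. With C4-S5 and C8-S5 broken, the five-membered ring is open: sulfur dioxide `O=S=O` leaves with both of its oxygen atoms, and the four carbons C4, C3, C9 and C8 remain as the diene `[CH2:4]=[CH:3][C:9](=[CH2:8])C1CCCC1`, the cyclopentyl group still on C9.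

The saddle point of this step and the minima on both sides were optimised at B3LYP-D3(BJ)/def2-SVP, the geometry's own level; every other level named here is a single point on those geometries. How high is the barrier at the geometry's own level? What do the three single points give for it, and how far does each lie from that first value? What does each level give for the energy of the whole step?

The level is B3LYP-D3(BJ)/def2-SVP in the gas phase and the energies are given in electronic energy, unless something else is named; a barrier is counted from the reactant at its lowest located minimum. The step has a barrier of 19.2 kcal/mol in electronic energy above the reactant at its lowest located minimum at B3LYP-D3(BJ)/def2-SVP in the gas phase. The first single point yields a barrier of 22.7 kcal/mol in electronic energy above the reactant at its lowest located minimum at B3LYP/6-31G(d)//B3LYP-D3(BJ)/def2-SVP in the gas phase. The second brings a barrier of 27.2 kcal/mol in electronic energy above the reactant at its lowest located minimum at PBE0-D3(BJ)/def2-SVP//B3LYP-D3(BJ)/def2-SVP in the gas phase. The third yields a barrier of 28.7 kcal/mol in electronic energy above the reactant at its lowest located minimum at M06-2X/6-311+G(d,p)//B3LYP-D3(BJ)/def2-SVP in the gas phase.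

The whole step, from the ring to sulfur dioxide and the diene, comes next. The geometry's own level gives a reaction energy of 9.8 kcal/mol in electronic energy between the separate, relaxed molecules of the two sides at B3LYP-D3(BJ)/def2-SVP in the gas phase. Next comes a reaction energy of 7.3 kcal/mol in electronic energy between the separate, relaxed molecules of the two sides at B3LYP/6-31G(d)//B3LYP-D3(BJ)/def2-SVP in the gas phase. Then stands a reaction energy of 21.7 kcal/mol in electronic energy between the separate, relaxed molecules of the two sides at PBE0-D3(BJ)/def2-SVP//B3LYP-D3(BJ)/def2-SVP in the gas phase. The last of the four is a reaction energy of 15.8 kcal/mol in electronic energy between the separate, relaxed molecules of the two sides at M06-2X/6-311+G(d,p)//B3LYP-D3(BJ)/def2-SVP in the gas phase.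

There remains the distance of each single point from the geometry's own level, taken for the barrier and in the order used above. For the first single point, going from B3LYP-D3(BJ)/def2-SVP to B3LYP/6-31G(d)//B3LYP-D3(BJ)/def2-SVP, in electronic energy in the gas phase, raises the barrier, counted from the reactant at its lowest located minimum, by 3.4 kcal/mol. For the second, going from B3LYP-D3(BJ)/def2-SVP to PBE0-D3(BJ)/def2-SVP//B3LYP-D3(BJ)/def2-SVP, in electronic energy in the gas phase, raises the barrier, counted from the reactant at its lowest located minimum, by 7.9 kcal/mol. For the third, going from B3LYP-D3(BJ)/def2-SVP to M06-2X/6-311+G(d,p)//B3LYP-D3(BJ)/def2-SVP, in electronic energy in the gas phase, raises the barrier, counted from the reactant at its lowest located minimum, by 9.5 kcal/mol.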